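The question is how the step `C1CO[B:5]([CH3:8])O1.N#Cc1cccc([C:2](=[O:4])[OH:3])c1>>[CH4:8].N#Cc1cccc([C:2]([O:4][B:5]2OCCO2)=[O:3])c1` runs from one end of its path to the other, how high its barrier is and where its transition state lies.

On the left, B5 carries the methyl carbon C8 and two oxygens of a ring. In the acid, C2 carries the carbonyl oxygen O4 and the oxygen O3, which bears H3, and a cyano group sits meta to this carboxyl group on the benzene ring. On the right, C8 stands in methane with the former H3, and B5 is bonded to O4, while O3 is drawn as the carbonyl oxygen. So two bonds form, B5-O4 and C8-H3, and two break, B5-C8 and H3-O3. As drawn, from left to right, this step is a protonolysis of a carbon-boron bond by a carboxylic acid through a six-membered ring.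

The forecaster reasoned that the two oxygens on B5 would leave it only a moderate Lewis acid, so the coordination of O4 should be weak. The forecaster argued that C8 would be a poor proton acceptor with no lone pair. From these two points a high barrier would be expected. The forecaster expected H3-O3 to give way before B5-C8, with the hydrogen moving out toward C8 as B5 draws toward O4. The forecaster reasoned that C8 would have to build up negative character and that the proton would have to travel onto a poor acceptor, so the transition state should lie late. The forecaster pictured two stages through one transition state, with boron and oxygen approaching and the hydrogen loosening in the first and the methyl departing in the second.

The setting, unless another is named: electronic energy, B3LYP-D3(BJ)/def2-SVP, the gas phase, with a barrier measured from the complex of the two partners. By bond order is meant the Wiberg bond order in the IAO basis.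

B5 and O4 are the atoms to watch on the climb: 25% into the stretch of the path in which the bonds change, the electronic energy at B3LYP-D3(BJ)/def2-SVP in the gas phase stands at 21.0 kcal/mol above the complex of the two partners; B5-O4 is 1.81 Å long (bond order 0.41), C8-H3 is 2.02 Å long (0.04), B5-C8 is 1.61 Å long (0.93), H3-O3 is 0.98 Å long (0.77).

Where does the transition state lie? The transition state is reached at 63% of the stretch of the path in which the bonds change. The blind forecast that the transition state would be late does not hold: early or late is judged here by the bond orders: on average the four forming and breaking bonds have come 49% of their way at the transition state (early under 40%, late over 60%), which makes it central; the place on the way, in per cent of the stretch, is a second measure.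

How high is the barrier? The calculation gives a barrier of 36.7 kcal/mol above the complex of the two partners, in electronic energy at ωB97M-V/def2-TZVP//B3LYP-D3(BJ)/def2-SVP in the gas phase. The path itself carries a barrier of 36.8 kcal/mol above the complex of the two partners, in electronic energy at B3LYP-D3(BJ)/def2-SVP in the gas phase. The blind forecast of 31.0 kcal/mol for the barrier in electronic energy above the complex of the two partners at B3LYP-D3(BJ)/def2-SVP in the gas phase came out 5.8 kcal/mol too low.

Do the bonds change together or one after the other? The blind forecast that H3-O3 would change before B5-C8 along the path stays open: the calculation does not settle it. At the transition state, B5-O4 is further along than B5-C8.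

Now the shape of the path. The blind forecast that the path would run in two stages does not hold: the path has a single stage.

Then the eye goes to C8 and H3: 98% into the stretch of the path in which the bonds change, the electronic energy at B3LYP-D3(BJ)/def2-SVP in the gas phase stands at 9.1 kcal/mol above the complex of the two partners; B5-O4 is 1.40 Å long (bond order 0.97), C8-H3 is 1.09 Å long (0.87), B5-C8 is 2.40 Å long (0.08), H3-O3 is 1.94 Å long (0.03). At 98% of that stretch the path is not yet at its end: the energy there lies 19.9 kcal/mol above the minimum at the product end of the path. In the calculation the step has a -10.8 kcal/mol reaction energy between the minima at the two ends of the path, in electronic energy at B3LYP-D3(BJ)/def2-SVP in the gas phase.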